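Which bonds have to be made and broken in `Fc1cccc(C[N+:7]([B-:8](F)(F)[CH2:3][CH:4]=[CH2:6])=[CH2:5])c1>>Fc1cccc(C[N:7]([B:8](F)F)[CH2:5][CH2:6][CH:4]=[CH2:3])c1`? C6-C5 has to form, between the terminal methylene carbon of the allyl group and the methylene carbon on nitrogen, and C3-B8 has to break.

The step drawn here, read from left to right, is a transfer of the allyl group from boron to the imine carbon within the adduct of an allylborane with an imine, over a ring of six, giving an aminoborane.

What does the reactant carry at its two central atoms? It is a single molecule in which boron and nitrogen are directly bonded. B8 carries two fluorine atoms, the allyl group through C3, and N7; as drawn, it bears the formal negative charge. N7 bears the formal positive charge and carries B8, a double bond to C5, and a benzyl group whose ring has a fluorine atom meta to the benzylic carbon.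

What does the allyl group look like? C3 is its methylene carbon on boron, C4 bears one hydrogen, and C6 bears two, with the double bond drawn between C4 and C6.

What becomes of the two drawn double bonds? C6-C4 drops to a single bond, N7-C5 drops to a single bond, and C4-C3 rises to a double bond.

Which atoms make up the ring at the saddle point? C3, C4, C6, C5, N7 and B8 form a ring of six atoms there, in the boat form.

What is new in the product? N7 now bears a chain of four carbons through C5, ending in a terminal double bond at C3. B8 now bears two fluorine atoms and N7, and neither atom has a formal charge.

One level throughout, B3LYP-D3(BJ)/def2-SVP, geometries and harmonic frequencies included; 298.15 K, an ideal gas at 1 atm; in this class one molecule passes through the saddle point; each barrier is taken from the reactant at its lowest located minimum. To the electronic barrier are added the changes in zero-point energy and thermal enthalpy and the entropy term, which is minus the temperature times the change in entropy. For this step the calculation gives 12.0 kcal/mol in electronic energy and 14.6 kcal/mol in free energy: its correction is +2.6 kcal/mol. In the 192 steps counted for this class the median correction is +1.6 kcal/mol, four in five from +1.0 kcal/mol to +2.4 kcal/mol; this step's correction lies over that range. With 1.6 kcal/mol added, the electronic barrier met the barrier in free energy within 0.8 kcal/mol in at least four of five counted steps; the same serves for a further step of the class. This step's own sum, 13.6 kcal/mol, misses the computed 14.6 kcal/mol by 1.0 kcal/mol: outside the margin.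

How often such an estimate holds was counted on some computed cases of the class; for further cases it may hold less often.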